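`NC[N:2]=[C:7]=O.N=[CH2:5]`

The ring of atoms in which the bonds change has four members at the saddle point, N2, C7, C5 and H5, and the reaction as drawn is `NC[N:2]=[C:7]=O.N=[CH2:5]>>[H]/N=[CH:5]\[C:7](=O)[NH:2]CN`. A carbon-carbon bond forms, a hydrogen-nitrogen bond forms, a carbon-hydrogen bond breaks and a carbon-nitrogen double bond becomes a single bond: this pattern the step shares with the other members of its class, steps that start from two molecules, all from a public data set, all recomputed at one level. The sorting looks at the changing bonds and at which of them share an atom, at nothing beyond in the molecules; the members hold up to 10 non-hydrogen atoms.

In the isocyanate `NC[N:2]=[C:7]=O`, N2 carries a methylene group, and that methylene group carries a terminal amino group. N2 is doubly bonded to C7, and C7 is doubly bonded to an oxygen atom. Neither N2 nor C7 bears a hydrogen as drawn. The other molecule is methanimine, `N=[CH2:5]`: C5 carries two hydrogen atoms, one of them H5, and a double bond to a nitrogen atom that carries one hydrogen of its own. Between the two molecules, C7-C5 forms, joining the isocyanate carbon to the imine carbon. C5-H5 breaks and N2-H5 forms. N2-C7 drops to a single bond. The product `[H]/N=[CH:5]\[C:7](=O)[NH:2]CN` is a single molecule, an amide: C7 bears the oxygen, N2 and C5; N2 bears the former H5 and the methylene group; C5 bears one hydrogen, C7 and the double bond to its nitrogen.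

The two barriers are taken from the separated molecules; one level serves throughout, B3LYP-D3(BJ)/def2-SVP in the gas phase, for geometries and harmonic frequencies too; in this class two molecules meet at the saddle point. A barrier with zero-point energy is the electronic barrier plus the change in the energy that vibrations retain at absolute zero. This step's barrier goes from 62.1 kcal/mol in electronic energy to 60.4 kcal/mol with zero-point energy: by -1.7 kcal/mol. 75 steps counted for the class: a median correction of -1.8 kcal/mol, four in five between -2.5 kcal/mol and -0.5 kcal/mol; this step's correction lies inside that range. With only the electronic barrier of a further step in hand: take off 1.8 kcal/mol, keep 1.3 kcal/mol as margin; at least four of five counted steps lay inside. Here: 60.3 kcal/mol with the median correction, 60.4 kcal/mol by the calculation: 0.1 kcal/mol apart, inside the margin.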